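How do I read this step from its structures, and how firm is its barrier?

Start with the drawing and with what sits on the atoms that react: `C1COC([C:1](/[CH:4]=[CH:3]/COC[CH:7]=[CH2:6])=[CH2:8])O1>>C1COC([C:1]2=[CH:4][C@@H:3]3COC[C@@H:7]3[CH2:6][CH2:8]2)O1`. C1 carries a dioxolane ring, bonded through the ring carbon that stands between the two ring oxygens, and C1 is joined to the methylene end C8 by a double bond. C4 and C3 each bear one hydrogen and are joined by a double bond. C3 also carries a methylene group, then comes an ether oxygen, then a second methylene group, which is bonded to C7. C7 bears one hydrogen and is joined by a double bond to C6, a methylene end.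

The step drawn here, read from left to right, is an intramolecular Diels-Alder reaction.

The four carbons C8, C1, C4 and C3 make up the diene, with the double bonds C1-C8 and C3-C4 on either side of the single bond C4-C1. The dienophile is the double bond C7-C6. The chain of three atoms between C3 and C7 ties the two parts into one molecule. Two bonds form: C3-C7 and C8-C6. C4-C1 rises to a double bond, while C3-C4, C1-C8 and C7-C6 each drop to a single bond.

The product `[CH:4]1=[C:1](C2OCCO2)[CH2:8][CH2:6][C@H:7]2COC[C@@H:3]12` has a new six-membered carbon ring with one double bond, between C1 and C4. A new five-membered ring, with the ether oxygen in it, is fused to that carbon ring at C3 and C7. C1 still bears the dioxolane ring, C3 and C7 each bear one hydrogen and are drawn as stereocentres, and C6 and C8 are now ring methylene groups.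

On geometries from B3LYP-D3(BJ)/def2-SVP throughout: electronic energies in the gas phase, with barriers from the reactant at its lowest located minimum.

This step's barrier is 24.9 kcal/mol at M06-2X/def2-TZVP and 25.0 kcal/mol at ωB97M-V/def2-TZVP: it moves by +0.1 kcal/mol.

Of its class 329 steps are computed alike: for them that move has a median of +0.2 kcal/mol, and eight of ten lie between -0.2 kcal/mol and +0.7 kcal/mol: this step lies inside that span.

Between M06-2X/def2-TZVP and ωB97M-V/def2-TZVP the class's median move is small, +0.2 kcal/mol: on a next step of this class computed alike it is the allowance that counts: 0.5 kcal/mol around the barrier at M06-2X/def2-TZVP with the median added, as in eight of ten or more of these steps.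

Held against this step: the sum, 25.1 kcal/mol, lies 0.1 kcal/mol from the barrier at ωB97M-V/def2-TZVP, 25.0 kcal/mol: inside the allowance.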